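The forecaster thought first of a four-centre shift with fragmentation when it saw `[H]/N=[CH:1]\[C:7](=C)[C:5](=O)[NH:2]N`. Let us draw that out on the board before we follow the argument. C1 is the imine carbon, and it hangs on C7, the carbon that also carries the terminal methylene group. C7 is joined to the carbonyl carbon C5, and C5 is joined to N2, the inner nitrogen of the hydrazide. On the right of the arrow we have two fragments, `C=[C:7]=[C:5]=O` and `[H]/N=[CH:1]\[NH:2]N`. Reading across, N2-C1 forms, C7-C1 breaks and N2-C5 breaks. The four atoms C1, C7, C5 and N2 make up the ring of the transition state.

Now the forecast. The forecaster reasoned that three bond events packed onto four atoms would give poor orbital overlap. It thought the imine carbon could take up some electron density from N2 as the new bond grows. It also thought the neighbouring amino nitrogen would help N2 act as the nucleophilic end. Even so, the forecaster judged that nothing in the molecule would make the shift easy. It reasoned that the amide linkage would be strong, and that the cumulene on the product side would be a high-energy species. The forecaster concluded that the barrier should be of the kind expected for a forbidden-like four-centre process. It expected an energetically costly reaction, so the transition state should look like the products. The forecaster pictured the old bond from C7 to C1 as well extended, and it pictured the new bond from N2 to C1 as already fairly short. The saddle point was expected to come late on the path.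

We turn to the geometry that the calculation gives, and we start with the new bond. The fragment at the end of the path has N2-C1 at 1.37 Å at the product end of the path. At the saddle point the calculation gives N2-C1 at 1.63 Å at the transition state. On this distance, the forecast of 1.85 Å for N2-C1 is 0.22 Å longer than the calculated value.

Next comes the bond that lets the imine carbon go. The calculation starts from C7-C1 at 1.49 Å at the reactant end of the path, and the saddle point has C7-C1 at 1.99 Å at the transition state. On this distance, the forecast of 2.15 Å for C7-C1 is 0.16 Å longer than the calculated value.

The third side of the ring is the amide bond. The calculation gives N2-C5 at 1.37 Å at the reactant end of the path and then N2-C5 at 1.59 Å at the transition state. The saddle point carries a single imaginary frequency of 522i cm-1, and in that mode C7-C1 makes up 66% of the stretching of the three forming and breaking bonds in the imaginary mode.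

How high does this four-membered arrangement sit? For the energies, the level is ωB97M-V/def2-TZVP//B3LYP-D3(BJ)/def2-SVP in the gas phase and the energies are given in electronic energy, unless something else is named; a barrier is counted from the minimum at the reactant end of the path. The two ends of the path are separated by a reaction energy of 49.4 kcal/mol in electronic energy between the minima at the two ends of the path at ωB97M-V/def2-TZVP//B3LYP-D3(BJ)/def2-SVP in the gas phase. The functional used for the geometry itself yields a barrier in electronic energy above the minimum at the reactant end of the path at B3LYP-D3(BJ)/def2-SVP in the gas phase that comes to 79.6 kcal/mol. With the geometry kept, a second functional gives a barrier in electronic energy above the minimum at the reactant end of the path at M06-2X/def2-TZVP//B3LYP-D3(BJ)/def2-SVP in the gas phase that comes to 81.8 kcal/mol. The climb we want to compare is a barrier in electronic energy above the minimum at the reactant end of the path at ωB97M-V/def2-TZVP//B3LYP-D3(BJ)/def2-SVP in the gas phase that comes to 82.4 kcal/mol. On the barrier, the blind forecast of 55.0 kcal/mol for the barrier in electronic energy above the minimum at the reactant end of the path at ωB97M-V/def2-TZVP//B3LYP-D3(BJ)/def2-SVP in the gas phase lies 27.4 kcal/mol under the calculated value.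

What remains on the board is where along the path the saddle point lies. For that we need bond orders, and the charges are IAO charges and the bond orders are of Wiberg's kind, in the IAO basis, at B3LYP-D3(BJ)/def2-SVP. For the new bond, N2-C1 has covered 58% of the way to its product bond order at the transition state. For the bond from C7 to C1, C7-C1 has covered 57% of the way to its product bond order. According to the calculation, along the path N2-C1 and C7-C1 change together, and the path runs in one stage. For the amide bond, N2-C5 has covered 39% of the way to its product bond order at the transition state. The calculation also finds that on average the three forming and breaking bonds stand at 51% of their change in bond order. On the position of the transition state, the blind forecast that the transition state would be late does not hold: the saddle point is central.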